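The question is how high the barrier of this step lies and what that number becomes at other levels of theory. In `Br[C:6]([CH:8]=[CH2:3])=[CH2:9]` a bromine sits on C6, which is bonded to C8 and C9, while C3 and C9 are the two methylene ends. In `C[C:7](C)=[CH:2]C(=O)C(F)(F)F` two methyl groups sit on C7 and a trifluoroacetyl group sits on C2. The reaction as drawn is `Br[C:6]([CH:8]=[CH2:3])=[CH2:9].C[C:7](C)=[CH:2]C(=O)C(F)(F)F>>C[C:7]1(C)[CH2:3][CH:8]=[C:6](Br)[CH2:9][C@H:2]1C(=O)C(F)(F)F`.

As drawn, from left to right, this step is a Diels-Alder reaction.

C3-C7 forms, C9-C2 forms, C8-C6 rises to a double bond, C3-C8 drops to a single bond, C6-C9 drops to a single bond, and C7-C2 drops to a single bond. The ring of the product has six atoms. The transition state in question is endo, with the carbonyl of the trifluoroacetyl group s-cis to the reacting C7-C2 double bond.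

From these structures the forecaster reasoned that the trifluoromethyl ketone would strongly activate the dienophile. It expected the two methyl groups to raise the barrier noticeably, since a quaternary carbon would have to form at C7. The forecaster judged that activation and hindrance would pull against each other in the barrier. It expected a strongly downhill reaction, since two pi bonds would become two single bonds. The forecaster thought that the new quaternary centre and the ketone near the methyl groups would hold back some of that energy.

The setting, unless another is named: electronic energy, ωB97M-V/def2-TZVP//B3LYP-D3(BJ)/def2-SVP, the gas phase, with a barrier measured from the separated molecules. The calculation finds a barrier of 21.2 kcal/mol in electronic energy above the separated molecules at ωB97M-V/def2-TZVP//B3LYP-D3(BJ)/def2-SVP in the gas phase. The blind forecast of 22.0 kcal/mol for the barrier in electronic energy above the separated molecules at ωB97M-V/def2-TZVP//B3LYP-D3(BJ)/def2-SVP in the gas phase turned out 0.8 kcal/mol too high, which counts as a hit.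

The same saddle point can now be taken through the other levels. Side by side, the barrier in electronic energy above the separated molecules in the gas phase, always with the saddle point and the minima on both sides as optimised at B3LYP-D3(BJ)/def2-SVP, comes to 14.0 kcal/mol at B3LYP-D3(BJ)/def2-SVP, 26.3 kcal/mol at B3LYP/6-31G(d), 13.3 kcal/mol at B3LYP-D3(BJ)/6-31G(d), 22.5 kcal/mol at ωB97X-D/def2-TZVP and 21.2 kcal/mol at ωB97M-V/def2-TZVP. Each of these values can also be set against the level that supplied the geometries. For the first comparison, going from B3LYP-D3(BJ)/def2-SVP to B3LYP/6-31G(d)//B3LYP-D3(BJ)/def2-SVP, in electronic energy in the gas phase, raises the barrier, counted from the separated molecules, by 12.3 kcal/mol. For the second, going from B3LYP-D3(BJ)/def2-SVP to B3LYP-D3(BJ)/6-31G(d)//B3LYP-D3(BJ)/def2-SVP, in electronic energy in the gas phase, moves the barrier, counted from the separated molecules, by 0.7 kcal/mol: the two values count as about the same. The third comparison is of the same kind: going from B3LYP-D3(BJ)/def2-SVP to ωB97X-D/def2-TZVP//B3LYP-D3(BJ)/def2-SVP, in electronic energy in the gas phase, raises the barrier, counted from the separated molecules, by 8.5 kcal/mol.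

What remains is where the step leads. The step closes with a -38.9 kcal/mol reaction energy in electronic energy between the minima at the two ends of the path at ωB97M-V/def2-TZVP//B3LYP-D3(BJ)/def2-SVP in the gas phase. Beside it stands a -34.9 kcal/mol reaction energy in electronic energy between the minima at the two ends of the path at B3LYP-D3(BJ)/def2-SVP in the gas phase. The separated sides show a -42.9 kcal/mol reaction energy in electronic energy between the separate, relaxed molecules of the two sides at ωB97M-V/def2-TZVP//B3LYP-D3(BJ)/def2-SVP in the gas phase. The blind forecast of -31.0 kcal/mol for the reaction energy in electronic energy between the separate, relaxed molecules of the two sides at ωB97M-V/def2-TZVP//B3LYP-D3(BJ)/def2-SVP in the gas phase turned out 11.9 kcal/mol too high.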